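The bonds that have to change can be read from the reaction as drawn, `O=[C:9]1[CH:6]=[CH:7][C@:4]1(F)c1ccncc1>>O=[C:9]=[CH:6]/[CH:7]=[C:4](/F)c1ccncc1`. C9-C4 is the one bond that breaks. C9-C6 rises to a double bond, C7-C4 rises to a double bond, and C6-C7 drops to a single bond. C9 keeps its oxygen throughout, and C4 keeps its fluorine and its pyridine ring, so the four-membered ring of the reactant ends as an open chain. As drawn, from left to right, this step is an electrocyclic ring opening of a cyclobutenone to a vinylketene.

The saddle point and the minima on both sides were optimised at B3LYP-D3(BJ)/def2-SVP in the gas phase, and every other level in this discussion is a single point on those structures. How high is the barrier to this opening, what is the reaction energy, and how far do these two numbers differ from one level to the next? What follows is electronic energy at B3LYP-D3(BJ)/def2-SVP in the gas phase wherever nothing else is named, with each barrier counted from the reactant at its lowest located minimum.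

For the opening of the cyclobutenone, the calculation arrives at a barrier in electronic energy above the reactant at its lowest located minimum at B3LYP-D3(BJ)/def2-SVP in the gas phase that comes to 21.1 kcal/mol. Between the two sides of the step stands a reaction energy in electronic energy between the separate, relaxed molecules of the two sides at B3LYP-D3(BJ)/def2-SVP in the gas phase that comes to -9.7 kcal/mol.

The next level to examine keeps the basis set of the optimisation. Its single point returns a barrier in electronic energy above the reactant at its lowest located minimum at B3LYP/def2-SVP//B3LYP-D3(BJ)/def2-SVP in the gas phase that comes to 21.7 kcal/mol, and for the two sides a reaction energy in electronic energy between the separate, relaxed molecules of the two sides at B3LYP/def2-SVP//B3LYP-D3(BJ)/def2-SVP in the gas phase that comes to -10.3 kcal/mol. Set against B3LYP-D3(BJ)/def2-SVP, B3LYP/def2-SVP//B3LYP-D3(BJ)/def2-SVP moves the barrier, counted from the reactant at its lowest located minimum, by 0.6 kcal/mol, which counts as about the same, both in electronic energy in the gas phase.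

Now the basis set changes, and the next level is the first of two that use the new one. For the opening step, the computed values are a barrier in electronic energy above the reactant at its lowest located minimum at B3LYP-D3(BJ)/6-31G(d)//B3LYP-D3(BJ)/def2-SVP in the gas phase that comes to 21.4 kcal/mol and a reaction energy in electronic energy between the separate, relaxed molecules of the two sides at B3LYP-D3(BJ)/6-31G(d)//B3LYP-D3(BJ)/def2-SVP in the gas phase that comes to -7.9 kcal/mol. Set against B3LYP-D3(BJ)/def2-SVP, B3LYP-D3(BJ)/6-31G(d)//B3LYP-D3(BJ)/def2-SVP moves the barrier, counted from the reactant at its lowest located minimum, by 0.3 kcal/mol, which counts as about the same, both in electronic energy in the gas phase.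

The same basis set returns at the level after that. Here the step has a barrier in electronic energy above the reactant at its lowest located minimum at B3LYP/6-31G(d)//B3LYP-D3(BJ)/def2-SVP in the gas phase that comes to 22.0 kcal/mol, paired with a reaction energy in electronic energy between the separate, relaxed molecules of the two sides at B3LYP/6-31G(d)//B3LYP-D3(BJ)/def2-SVP in the gas phase that comes to -8.5 kcal/mol. Set against B3LYP-D3(BJ)/def2-SVP, B3LYP/6-31G(d)//B3LYP-D3(BJ)/def2-SVP moves the barrier, counted from the reactant at its lowest located minimum, by 0.9 kcal/mol, which counts as about the same, both in electronic energy in the gas phase.

What does a third basis set give? With B3LYP-D3(BJ)/def2-TZVP, the ring opening comes out with a barrier in electronic energy above the reactant at its lowest located minimum at B3LYP-D3(BJ)/def2-TZVP//B3LYP-D3(BJ)/def2-SVP in the gas phase that comes to 20.2 kcal/mol, and its two sides are separated by a reaction energy in electronic energy between the separate, relaxed molecules of the two sides at B3LYP-D3(BJ)/def2-TZVP//B3LYP-D3(BJ)/def2-SVP in the gas phase that comes to -10.8 kcal/mol. Set against B3LYP-D3(BJ)/def2-SVP, B3LYP-D3(BJ)/def2-TZVP//B3LYP-D3(BJ)/def2-SVP moves the barrier, counted from the reactant at its lowest located minimum, by 0.9 kcal/mol, which counts as about the same, both in electronic energy in the gas phase.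

One level remains, which brings another functional and another basis set at once. On the structures from the optimisation, the step then shows a barrier in electronic energy above the reactant at its lowest located minimum at M06-2X/6-311+G(d,p)//B3LYP-D3(BJ)/def2-SVP in the gas phase that comes to 25.1 kcal/mol, alongside a reaction energy in electronic energy between the separate, relaxed molecules of the two sides at M06-2X/6-311+G(d,p)//B3LYP-D3(BJ)/def2-SVP in the gas phase that comes to -6.4 kcal/mol. Set against B3LYP-D3(BJ)/def2-SVP, M06-2X/6-311+G(d,p)//B3LYP-D3(BJ)/def2-SVP raises the barrier, counted from the reactant at its lowest located minimum, by 4.0 kcal/mol, both in electronic energy in the gas phase.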